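I read the drawing first: `C1CC12[CH:6]=[CH:2][CH:8]=[CH:1]2.FC(F)C[CH:3]=[O:5]>>FC(F)C[C@@H:3]1[C@H:6]2C3(CC3)[C@H:1]([CH:8]=[CH:2]2)[O:5]1`. C3 is the aldehyde carbon. It carries a methylene group, and that methylene carries a difluoromethyl group. O5 is the oxygen on C3. C6 and C1 are the two ends of a diene held in a five-membered ring. Both ends sit next to a spiro carbon, and that carbon is also part of a cyclopropane ring.

Now the bonds. C6-C3 forms. C1-O5 forms. C3-O5 drops to a single bond. C6-C2 and C8-C1 each drop to a single bond, and C2-C8 rises to a double bond. The path I follow is endo, and its reacting atoms form a ring of six.

As drawn, from left to right, this step is a hetero-Diels-Alder reaction of a diene with a heterodienophile.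

The forecaster reasoned that a carbonyl dienophile should be a poor partner for a hydrocarbon diene. It reasoned that the difluoromethyl group should pull electron density through the sigma framework and make C3 more electrophilic. That pull should shave the barrier. The forecaster reasoned that the step should gain from trading two pi bonds for two sigma bonds. The forecaster expected the strong carbonyl pi bond and the bicyclic ring to take back part of that gain.

Time to fix the convention. What follows is electronic energy at ωB97M-V/def2-TZVP on geometries from B3LYP-D3(BJ)/def2-SVP in the gas phase, with each barrier counted from the separated molecules, wherever nothing else is named.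

The calculation gives a barrier of 19.8 kcal/mol above the separated molecules, in electronic energy at ωB97M-V/def2-TZVP//B3LYP-D3(BJ)/def2-SVP in the gas phase. The blind forecast of 24.0 kcal/mol for the barrier in electronic energy above the separated molecules at ωB97M-V/def2-TZVP//B3LYP-D3(BJ)/def2-SVP in the gas phase came out 4.2 kcal/mol too high.

That is bare electronic energy, so I go on to the other kinds. With the zero-point term included, I get a barrier of 21.8 kcal/mol above the separated molecules, in electronic energy with zero-point energy at ωB97M-V/def2-TZVP//B3LYP-D3(BJ)/def2-SVP in the gas phase. The enthalpy of activation is the enthalpy difference between the saddle point and the separated molecules. Next comes a barrier of 21.0 kcal/mol above the separated molecules, in enthalpy at ωB97M-V/def2-TZVP//B3LYP-D3(BJ)/def2-SVP in the gas phase. Free energy is the next kind, and here I find a barrier of 34.8 kcal/mol above the separated molecules, in free energy (harmonic, 1 atm) at ωB97M-V/def2-TZVP//B3LYP-D3(BJ)/def2-SVP in the gas phase. A different treatment of the low modes gives a barrier of 35.4 kcal/mol above the separated molecules, in free energy (low modes after Grimme, 1 atm) at ωB97M-V/def2-TZVP//B3LYP-D3(BJ)/def2-SVP in the gas phase. The other standard state gives a barrier of 32.9 kcal/mol above the separated molecules, in free energy (harmonic, 1 M) at ωB97M-V/def2-TZVP//B3LYP-D3(BJ)/def2-SVP in the gas phase. With both changes I reach a barrier of 33.5 kcal/mol above the separated molecules, in free energy (low modes after Grimme, 1 M) at ωB97M-V/def2-TZVP//B3LYP-D3(BJ)/def2-SVP in the gas phase.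

I keep the geometries and change the level. With the saddle point and the minima on both sides kept as optimised at B3LYP-D3(BJ)/def2-SVP, the barrier in electronic energy above the separated molecules in the gas phase comes to 16.9 kcal/mol at B3LYP-D3(BJ)/def2-SVP, 15.8 kcal/mol at B3LYP-D3(BJ)/6-31G(d), 16.2 kcal/mol at PBE0-D3(BJ)/def2-TZVP, 18.9 kcal/mol at ωB97X-D/def2-SVP and 19.8 kcal/mol at ωB97M-V/def2-TZVP. I compare two of these with the reference. With B3LYP-D3(BJ)/def2-SVP as the reference, PBE0-D3(BJ)/def2-TZVP//B3LYP-D3(BJ)/def2-SVP moves the barrier, counted from the separated molecules, by no more than 0.7 kcal/mol, in electronic energy in the gas phase: the two values count as about the same. With B3LYP-D3(BJ)/def2-SVP as the reference, ωB97X-D/def2-SVP//B3LYP-D3(BJ)/def2-SVP gives a barrier, counted from the separated molecules, that is 2.0 kcal/mol higher, in electronic energy in the gas phase.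

Solvent comes last, and I take the first one through two models. The barrier, counted from the separated molecules, moves by 0.7 kcal/mol on the way from the gas phase into a conductor-like polarizable continuum model of toluene, at B3LYP-D3(BJ)/def2-SVP, in electronic energy: the two values count as about the same. The barrier, counted from the separated molecules, rises by 1.7 kcal/mol on the way from the gas phase into the SMD (solvation model based on density) continuum model of toluene, at B3LYP-D3(BJ)/def2-SVP, in electronic energy. I do the same for the second solvent. The barrier, counted from the separated molecules, rises by 1.3 kcal/mol on the way from the gas phase into a conductor-like polarizable continuum model of acetonitrile, at B3LYP-D3(BJ)/def2-SVP, in electronic energy. The barrier, counted from the separated molecules, rises by 2.5 kcal/mol on the way from the gas phase into the SMD (solvation model based on density) continuum model of acetonitrile, at B3LYP-D3(BJ)/def2-SVP, in electronic energy.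

Now I ask where the step leads. I find a reaction energy that comes to -4.5 kcal/mol between the minima at the two ends of the path, in electronic energy at ωB97M-V/def2-TZVP//B3LYP-D3(BJ)/def2-SVP in the gas phase. The geometry's own level has a reaction energy that comes to -0.5 kcal/mol between the minima at the two ends of the path, in electronic energy at B3LYP-D3(BJ)/def2-SVP in the gas phase. The calculation also has a reaction energy that comes to -10.6 kcal/mol between the separate, relaxed molecules of the two sides, in electronic energy at ωB97M-V/def2-TZVP//B3LYP-D3(BJ)/def2-SVP in the gas phase. The blind forecast of -17.0 kcal/mol for the reaction energy in electronic energy between the separate, relaxed molecules of the two sides at ωB97M-V/def2-TZVP//B3LYP-D3(BJ)/def2-SVP in the gas phase came out 6.4 kcal/mol too low.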